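`O=[N+]([O-])[C:8]1=[C:3](Cl)[C@H:2]2CC[C@@H:4]1[C:6]2=[O:1]`

Start with the groups. C8 carries the nitro group and C3 carries the chlorine, and these two carbons share the ring double bond. C2 is the bridgehead next to C3, and C4 is the bridgehead next to C8. Two methylene groups link C2 and C4, and both bridgeheads are bonded to C6, the ketone carbon, which is double-bonded to O1. As drawn: `O=[N+]([O-])[C:8]1=[C:3](Cl)[C@H:2]2CC[C@@H:4]1[C:6]2=[O:1]>>[O+:1]#[C-:6].O=[N+]([O-])[C:8]1=[CH:4]CC[CH:2]=[C:3]1Cl`.

C2-C6 and C4-C6 both break, so C6 leaves with O1 as carbon monoxide. C2-C3 and C8-C4 rise to double bonds, C6-O1 rises to a triple bond, and C3-C8 drops to a single bond. What stays behind is a six-membered ring with the nitro group and the chlorine still on their carbons.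

The step drawn here, read from left to right, is a cheletropic loss of carbon monoxide from a cyclic ketone to a diene.

The saddle point and the minima on both sides were optimised at B3LYP-D3(BJ)/def2-SVP, and each other level here is a single point on those geometries. What does each of those levels do to the barrier, and in which direction? How high is the barrier at each one? And what does the reaction energy come to? The level is B3LYP-D3(BJ)/def2-SVP in the gas phase and the energies are given in electronic energy, unless something else is named; a barrier is counted from the reactant at its lowest located minimum.

Basis sets come first. In electronic energy in the gas phase, the change from B3LYP-D3(BJ)/def2-SVP to B3LYP-D3(BJ)/6-31G(d)//B3LYP-D3(BJ)/def2-SVP lowers the barrier, counted from the reactant at its lowest located minimum, by 1.2 kcal/mol. Then a second basis set, where in electronic energy in the gas phase, the change from B3LYP-D3(BJ)/def2-SVP to B3LYP-D3(BJ)/def2-TZVP//B3LYP-D3(BJ)/def2-SVP lowers the barrier, counted from the reactant at its lowest located minimum, by 2.7 kcal/mol.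

Next come the two levels with another functional. Here in electronic energy in the gas phase, the change from B3LYP-D3(BJ)/def2-SVP to ωB97M-V/def2-TZVP//B3LYP-D3(BJ)/def2-SVP raises the barrier, counted from the reactant at its lowest located minimum, by 2.9 kcal/mol. And for the last of them, in electronic energy in the gas phase, the change from B3LYP-D3(BJ)/def2-SVP to ωB97X-D/def2-SVP//B3LYP-D3(BJ)/def2-SVP raises the barrier, counted from the reactant at its lowest located minimum, by 7.5 kcal/mol.

Now the barriers themselves, with the geometry's own level opening the row and the others in the same order. The barrier in electronic energy above the reactant at its lowest located minimum in the gas phase, always with the saddle point and the minima on both sides as optimised at B3LYP-D3(BJ)/def2-SVP, comes to 33.8 kcal/mol at B3LYP-D3(BJ)/def2-SVP, 32.6 kcal/mol at B3LYP-D3(BJ)/6-31G(d), 31.0 kcal/mol at B3LYP-D3(BJ)/def2-TZVP, 36.7 kcal/mol at ωB97M-V/def2-TZVP and 41.3 kcal/mol at ωB97X-D/def2-SVP.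

Last question: what separates the reactant from the pair of carbon monoxide and the diene? The geometry's own level has an 11.0 kcal/mol reaction energy in electronic energy between the separate, relaxed molecules of the two sides at B3LYP-D3(BJ)/def2-SVP in the gas phase. The two basis-set changes bring an 11.3 kcal/mol reaction energy in electronic energy between the separate, relaxed molecules of the two sides at B3LYP-D3(BJ)/6-31G(d)//B3LYP-D3(BJ)/def2-SVP in the gas phase and a 5.4 kcal/mol reaction energy in electronic energy between the separate, relaxed molecules of the two sides at B3LYP-D3(BJ)/def2-TZVP//B3LYP-D3(BJ)/def2-SVP in the gas phase. The remaining two levels close the row with a 7.1 kcal/mol reaction energy in electronic energy between the separate, relaxed molecules of the two sides at ωB97M-V/def2-TZVP//B3LYP-D3(BJ)/def2-SVP in the gas phase and a 14.2 kcal/mol reaction energy in electronic energy between the separate, relaxed molecules of the two sides at ωB97X-D/def2-SVP//B3LYP-D3(BJ)/def2-SVP in the gas phase.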